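The drawing `COC(=O)[C:3]1=[CH:5][C@@H:8]2C[C@](C)(Cl)[C@H:1]1[O:7][C:6]2=O>>COC(=O)[C:3]1=[CH:1][C@@](C)(Cl)C[CH:8]=[CH:5]1.O=[C:6]=[O:7]` places the groups as follows. C3 bears the methyl ester group and is doubly bonded to C5, which carries one hydrogen. C1 carries one hydrogen and is bonded to C3, to O7 and to a quaternary carbon that bears a methyl group and a chlorine atom. C8 carries one hydrogen and is bonded to C5, to C6 and to a methylene carbon, and this methylene carbon is joined to the same quaternary carbon. C6 is a carbonyl carbon, singly bonded to O7 and to C8, and the pair C6 and O7 links C8 to C1 in the one molecule of the reactant. Two bonds break: C8-C6 breaks and C1-O7 breaks. The pair C6 and O7 departs as carbon dioxide, in which O7-C6 rises to a double bond. In the carbon ring, C8-C5 rises to a double bond, C3-C1 rises to a double bond, and C5-C3 drops to a single bond. The new ring product has its two double bonds joined through C5 and C3, and C1 and C8 each now bear one hydrogen and neither oxygen nor carbonyl carbon. This reaction's class has a card (the numbers of one class's reactions, counted together), which rests on 30 reactions of our own computing; each is, as drawn, a retro-Diels-Alder loss of carbon dioxide from the bicyclic adduct of a 2-pyrone and an alkene; all of them start from the adduct of 2-pyrone or methyl 2-pyrone-5-carboxylate and a 1,1-disubstituted alkene. Electronic energies throughout, at ωB97M-V/def2-TZVP//B3LYP-D3(BJ)/def2-SVP in the gas phase; barriers are measured from the minimum at the reactant end of the path. The barriers on the card centre on a median of 38.0 kcal/mol and, for eight of ten, stay between 35.9 kcal/mol and 39.7 kcal/mol. With each member left out in turn, the median of the others misses its barrier by 1.2 kcal/mol on the mean and comes within two kcal/mol for 80% of them. Without this reaction in the count the card's median, its estimate, is 37.9 kcal/mol. Computed, this reaction's barrier comes to 39.2 kcal/mol. Among the card's barriers this one lies inside the span that holds eight of ten. The estimate came out 1.3 kcal/mol too low, a miss about as large as the card's mean error of 1.2 kcal/mol. At the saddle point, C8-C6 spans 1.77 Å to 1.84 Å over the card's middle eight tenths, is estimated at 1.82 Å and calculated at 1.80 Å; C1-O7 spans 2.11 Å to 2.23 Å over the card's middle eight tenths, is estimated at 2.16 Å and calculated at 2.17 Å.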